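`C[C:1](=[O:8])[C:7](CC#N)=[C:2]=[O:6].[CH2:10]=[O:5]`

The ketone end of the first partner is C1, which carries a methyl group and the oxygen O8. Next to it stands C7, which bears the cyanomethyl group and is joined by a double bond to the ketene carbon C2. C2 in turn carries O6. The second partner is formaldehyde, with C10 double-bonded to O5. The reaction as drawn is `C[C:1](=[O:8])[C:7](CC#N)=[C:2]=[O:6].[CH2:10]=[O:5]>>C[C:1]1=[C:7](CC#N)[C:2](=[O:6])[O:5][CH2:10][O:8]1`. Two bonds form, O8-C10 and C2-O5. The product is drawn with a six-membered ring.

As drawn, from left to right, this step is a [4+2] cycloaddition of an alpha-oxoketene with a carbonyl compound to a 1,3-dioxin-4-one.

From these structures one would expect C2 to be a very electrophilic centre. The forecaster reasoned that the acetyl group conjugated to C2 should make it so and that the cyanomethyl group on C7 should add a little. The forecaster pictured the lone pairs of O5 attacking C2 in the plane of the ketene at low cost. It mistakenly thought that C10 would be a much weaker target for O8 once O5 had begun to bond, though such bonding in fact makes C10 more electrophilic. It expected C2-O5 to form first, while O8-C10 would develop only beyond the saddle point. The path would then run in two stages through a single barrier. The forecaster concluded that the transition state should be early, since attack on C2 would be easy and ring closure should release much energy. The forecaster inferred a figure for the barrier above the complex from the same reasoning.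

Now the path itself, from the reactant end. Unless something else is named, an energy here is an electronic energy at B3LYP-D3(BJ)/def2-SVP in the gas phase, and a barrier is counted from the complex of the two partners. The charges are IAO charges and the bond orders are of Wiberg's kind, in the IAO basis. The atoms to watch are O8 and C10, and C2 and O5. 1% into the stretch of the path in which the bonds change, the electronic energy at B3LYP-D3(BJ)/def2-SVP in the gas phase stands at 4.6 kcal/mol above the complex of the two partners; O8-C10 is 2.38 Å long (bond order 0.08), C2-O5 is 2.47 Å long (0.05).

Where does the transition state lie? The transition state lies at 28% of the stretch of the path in which the bonds change.

How high is the barrier? The calculation gives a barrier in electronic energy above the complex of the two partners at ωB97M-V/def2-TZVP//B3LYP-D3(BJ)/def2-SVP in the gas phase that comes to 9.0 kcal/mol. The path's own profile shows a barrier in electronic energy above the complex of the two partners at B3LYP-D3(BJ)/def2-SVP in the gas phase that comes to 5.8 kcal/mol. The blind forecast of 12.0 kcal/mol for the barrier in electronic energy above the complex of the two partners at B3LYP-D3(BJ)/def2-SVP in the gas phase came out 6.2 kcal/mol too high.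

For the position of the saddle point, the blind forecast that the transition state would be early holds: judged by how far the bond changes have come at the transition state, 15% on average (under 40% early, over 60% late), the transition state is early; the per cent of the stretch says where it lies on the way, which is another measure.

Do the two new bonds change together or one after the other? C2-O5 and O8-C10 are about equally far along at the transition state. O8-C10 is half changed at 61% of the stretch of the path in which the bonds change, and C2-O5 is half changed at 60% of that stretch. The blind forecast that C2-O5 would change before O8-C10 along the path stays open: the calculation does not settle it. On the shape of the path, the forecast that the path would run in two stages does not hold: along the path the bonds change in one stage.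

The next stop looks at the same pairs, O8 with C10 and C2 with O5. 51% into the stretch of the path in which the bonds change, the electronic energy at B3LYP-D3(BJ)/def2-SVP in the gas phase stands at 2.9 kcal/mol above the complex of the two partners; O8-C10 is 1.98 Å long (bond order 0.35), C2-O5 is 1.88 Å long (0.39). The point at 51% of that stretch is not the path's end: its energy stands 37.3 kcal/mol above the minimum at the product end of the path. The whole step comes to a reaction energy in electronic energy between the minima at the two ends of the path at B3LYP-D3(BJ)/def2-SVP in the gas phase that comes to -34.4 kcal/mol.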